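What does the transition state of the step `CC[S@:7]([CH2:5][CH3:3])=[N:1]S(=O)(=O)c1ccc(Br)cc1>>[CH2:3]=[CH2:5].CC[S:7][NH:1]S(=O)(=O)c1ccc(Br)cc1` look like, how long are its changing bonds, and how high is its barrier?

The forecaster pictured a single cyclic move in which N1 would pluck H3 and no charged intermediate would be needed. It reasoned that the sulfonyl group would draw density from N1 and make it a weaker base. The forecaster argued that this should slow the proton transfer. The forecaster thought that S7 would readily accept the electron pair left behind by the loosening C5-S7 bond. It reasoned that the sulfenyl fragment would be a soft, weakly bound group and that C5-S7 would be easy to stretch. Plain ethylene was thought to offer no extra driving force from conjugation. The forecaster concluded that these pulls would settle at a barrier somewhat below that of the oxygen analogue. The forecaster assumed that the proton transfer would run roughly in step with the heavy-atom cleavage. C5-S7 was expected to stretch beyond its normal length, and H3 should sit between C3 and N1. The forecaster concluded that with both motions advanced alike the transition state would be central.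

In the drawing, H3-N1 forms, H3-C3 breaks and C5-S7 breaks, while C3-C5 rises to a double bond and N1-S7 drops to a single bond. S7 keeps its other ethyl group, and N1 keeps the bromophenylsulfonyl group.

The step drawn here, read from left to right, is a syn elimination of a sulfilimine over five centres, the nitrogen taking the beta hydrogen, giving an alkene and a sulfenamide.

The calculation locates a saddle point with a single imaginary frequency of 891i cm-1. H3-N1 makes up 54% of the stretching of the three forming and breaking bonds in the imaginary mode, H3-C3 makes up 45% of the stretching of the three forming and breaking bonds in the imaginary mode and C5-S7 makes up 1% of the stretching of the three forming and breaking bonds in the imaginary mode. The optimised structure has an angle H3-C3-C5-S7 of 3° at the transition state.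

The carbon-sulfur bond comes next. The path starts from a C5-S7 distance of 1.83 Å at the reactant end of the path and reaches a C5-S7 distance of 2.41 Å at the transition state. The forecast of 2.25 Å for C5-S7 came out 0.16 Å too short.

Now the moving hydrogen. On the carbon side the path starts from an H3-C3 distance of 1.10 Å at the reactant end of the path and reaches an H3-C3 distance of 1.30 Å at the transition state. On the nitrogen side the path ends at an H3-N1 distance of 1.02 Å at the product end of the path, and the saddle point has an H3-N1 distance of 1.41 Å at the transition state. The forecast of 1.35 Å for H3-N1 came out 0.06 Å too short, which counts as a hit.

How far have the bonds come at the saddle point? In this answer, by bond order is meant the Wiberg bond order in the IAO basis, by charge the IAO charge, at B3LYP-D3(BJ)/def2-SVP. The structure carries H3-N1 with a bond order of 0.37 at the transition state, H3-C3 with a bond order of 0.52 and C5-S7 with a bond order of 0.42. Between the two carbons stands C3-C5 with a bond order of 1.38. Measured against the ends of the path, H3-N1 has covered 43% of the way to its product bond order, H3-C3 has covered 46% of the way to its product bond order and C5-S7 has covered 54% of the way to its product bond order. Along the path H3-C3 and H3-N1 change together, and H3-C3 and H3-N1 are about equally far along at the transition state. Along the path the bonds change in one stage. The three forming and breaking bonds have made 47% of their change in bond order on average at the transition state. The blind forecast that the transition state would be central holds: this is a central transition state.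

The charges on the two heavy atoms of the ring that carry the most are these. S7 goes from 0.86 e on S7 at the reactant end of the path to 0.49 e on S7 at the transition state. N1 goes from -0.99 e on N1 at the reactant end of the path to -0.82 e on N1 at the transition state.

That leaves the energy. Unless the sentence names something else, read every energy as electronic energy at ωB97M-V/def2-TZVP on geometries from B3LYP-D3(BJ)/def2-SVP in the gas phase and every barrier as measured from the reactant at its lowest located minimum. For the whole step the calculation arrives at a reaction energy that comes to 7.8 kcal/mol between the separate, relaxed molecules of the two sides, in electronic energy at ωB97M-V/def2-TZVP//B3LYP-D3(BJ)/def2-SVP in the gas phase. Two continuum media bear on the climb. The barrier, counted from the reactant at its lowest located minimum, rises by 3.8 kcal/mol on the way from the gas phase into the SMD (solvation model based on density) continuum model of acetonitrile, at B3LYP-D3(BJ)/def2-SVP, in electronic energy. The barrier, counted from the reactant at its lowest located minimum, rises by 1.5 kcal/mol on the way from the gas phase into the SMD (solvation model based on density) continuum model of toluene, at B3LYP-D3(BJ)/def2-SVP, in electronic energy.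

The last question is the height of the climb across the methods. One set of structures, the saddle point and the minima on both sides as optimised at B3LYP-D3(BJ)/def2-SVP, gives a barrier in electronic energy above the reactant at its lowest located minimum in the gas phase of 23.4 kcal/mol at B3LYP-D3(BJ)/def2-SVP, 31.3 kcal/mol at M06-2X/6-31G(d), 25.6 kcal/mol at PBE0-D3(BJ)/def2-SVP, 28.5 kcal/mol at ωB97X-D/def2-SVP and 35.1 kcal/mol at ωB97M-V/def2-TZVP. The blind forecast of 29.0 kcal/mol for the barrier in electronic energy above the reactant at its lowest located minimum at ωB97M-V/def2-TZVP//B3LYP-D3(BJ)/def2-SVP in the gas phase came out 6.1 kcal/mol too low.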